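Bonds to make and break, by atom label, as drawn: `C[C@@:5]1(c2ccc(Br)cc2)[CH:1]=[CH:7][CH2:2][S:4]1(=O)=O>>C/[C:5](c1ccc(Br)cc1)=[CH:1]/[CH:7]=[CH2:2].O=[S:4]=O`. C5-S4 and C2-S4 break. C5-C1 rises to a double bond, C7-C2 rises to a double bond, and C1-C7 drops to a single bond. Those are the five changes to keep in view. No pair of atoms that starts apart ends up joined: the carbon chain C5, C1, C7, C2 is already there in the reactant, and it stays intact.

Now the reactant itself, `C[C@@:5]1(c2ccc(Br)cc2)[CH:1]=[CH:7][CH2:2][S:4]1(=O)=O`. It is a five-membered ring: S4, C5, C1, C7, C2, closed back to S4. S4 is a sulfone sulfur, with two doubly bonded oxygens and a carbon on each side, C5 and C2. C1 and C7 are the two alkene carbons of the ring. C2 is a plain methylene with two hydrogens. C5 is a quaternary stereocentre carrying a methyl group, a bromophenyl group, S4 and C1. The two sulfur-carbon bonds to be broken are unlike as drawn: one runs to a methylene, the other to a carbon with no hydrogen that also bears the aryl group.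

The organic product, `[CH2:2]=[CH:7]/[CH:1]=[C:5](/C)c1ccc(Br)cc1`, is a diene. C2 is now a terminal methylene, C7 and C1 each keep their one hydrogen, and C5 is trigonal, still carrying the methyl and bromophenyl groups. The stereocentre at C5 is gone. The double bond at C5 is drawn with a fixed geometry: the methyl group on the side opposite C7, the aryl group on the side of C7. The other product, `O=[S:4]=O`, is sulfur dioxide: S4 leaves with both its oxygens and with no carbon neighbour. One molecule gives two. How high is the barrier to losing S4 from the ring?

Each number in a solvent rests on single points at the gas-phase geometries, in electronic energy at B3LYP-D3(BJ)/def2-SVP, and is set against the gas phase; the barrier is counted from the minimum at the reactant end of the path; up to 0.5 kcal/mol counts as about the same. For losing S4 from the ring, the calculation finds a barrier of 17.5 kcal/mol in the gas phase. Of the ring atoms, S4 alone ends up outside the diene. The conductor-like model raises the barrier by 1.2 kcal/mol in acetonitrile and raises it by 0.7 kcal/mol in toluene. C2 ends as the methylene terminus of the diene and C5 as its substituted terminus. SMD raises the barrier by 1.3 kcal/mol in acetonitrile and raises it by 0.5 kcal/mol in toluene: the second counts as about the same as in the gas phase. For each solvent the two continuum models, the conductor-like one and SMD, give barriers within 0.5 kcal/mol of each other. Charges are IAO charges. The labelled atoms are the five ring atoms as drawn, S4, C5, C1, C7 and C2: C5-S4 and C2-S4 break, C5-C1 and C7-C2 rise to double bonds, and C1-C7 drops to a single bond. The labelled atoms bear 0.58 e less charge, whatever its sign, at the transition state than at the reactant end of the path. Take 100 steps computed alike whose labelled atoms bear over 0.10 e less charge, signs aside, at the transition state: acetonitrile in the conductor-like model lowers the barrier in 31 of them, leaves it about the same in 38 and raises it in 31; this step is among the 31 with the higher barrier; in SMD acetonitrile raises this step's barrier. This step's gas-phase barrier is better taken from ωB97M-V/def2-TZVP, which on the same geometries gives 31.6 kcal/mol.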